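`Cc1nonc1NC(=O)COc1ccc[c:3]([I:4])c1Cl.[Cu:2]<-1(<-[n]2c(-c3[n]1cccc3)cccc2)[N:1]1C(=O)CCC1`

Start with the groups next to the metal, and keep your eye on Cu2 in this step, where a copper complex meets an aryl iodide: `Cc1nonc1NC(=O)COc1ccc[c:3]([I:4])c1Cl.[Cu:2]<-1(<-[n]2c(-c3[n]1cccc3)cccc2)[N:1]1C(=O)CCC1>>[Cu:2]<-1(<-[n]2ccccc2-c2[n]1cccc2)([N:1]1C(CCC1)=O)([c:3]1c(c(ccc1)OCC(Nc1c(C)non1)=O)Cl)[I:4]`. In the starting complex Cu2 bears bipyridine and a deprotonated pyrrolidinone. The bipyridine holds Cu2 through both of its ring nitrogens, and the pyrrolidinone holds it through N1, the nitrogen beside its carbonyl group. In the partner, C3 carries I4, the neighbouring ring carbon carries chlorine, and the next ring position carries an ether side chain that ends in an amide of a methyl oxadiazole. The two drawn molecules make up a single complex at the start. Where does the aryl iodide lie? At the start the aryl halide lies beside the complex and is not bound to Cu2, so the barrier holds its whole approach. The step is the cleavage of an aryl-halogen bond at a neutral copper complex, an oxidative addition. As the drawing has it, Cu2-C3 and Cu2-I4 form, and C3-I4 breaks. A neural network potential named OrbMol v2 gave energies and structures. All three points were computed with paired spins, as a singlet.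

The forecaster saw the structures, the type of step, the method and a remark on the start, and no number. The forecaster reasoned that the anionic N1 and the bipyridine nitrogens left Cu2 electron-rich enough to attack C3-I4, yet it judged that copper held its d electrons tightly, so that giving them to the carbon-iodine antibonding orbital would be costly. It judged the bipyridine a good acceptor and a rigid chelate that helped the product but did little to enrich the metal. It expected the chlorine and the withdrawing pull of the ring to make C3 somewhat more electrophilic and to stabilise the new metal-aryl bond, while the chlorine also added hindrance beside C3. It reasoned that the weak bond between aryl carbon and iodine made cleavage relatively easy. It expected a concerted three-centre saddle point, fairly late because the step ran uphill, with Cu2 approaching C3 and I4 together. It judged that the start gained from dispersion and perhaps hydrogen-bond contacts between the amide side chain and the pyrrolidinone oxygen, and that losing these would add to the barrier. It reasoned that the five-coordinate product was crowded, but that the new bonds from Cu2 to C3 and I4 recovered much of the cost.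

What did the calculation find? OrbMol v2 aims to copy ωB97M-V/def2-TZVPD, and a small network trained at this level on like steps corrected the electronic energies. The electronic energies hold no zero-point energy. Values are gas-phase electronic energy, counted from the first minimum. The path passes through a saddle point 25.4 kcal/mol above the start. The barrier starts from one arrangement and conformer of the partners, and a lower one is not ruled out. The guess of 25.0 kcal/mol for the barrier came out 0.4 kcal/mol too low. Counted from the start, the final form is 20.6 kcal/mol higher. On the end minus the start the forecaster offered 9.0 kcal/mol, which is 11.6 kcal/mol too low.

How far has the aryl carbon come to the metal? At the top Cu2-C3 is 2.09 Å, at the finish 1.91 Å. For Cu2-C3 at the saddle the guess stood at 2.02 Å, 0.07 Å too short. And the iodine? At the top Cu2-I4 is 2.54 Å, at the finish 2.49 Å. What of the bond being cut? At the top C3-I4 is 2.38 Å; it is 2.08 Å at the outset and 3.05 Å at the finish. For C3-I4 in the transition state the guess, 2.38 Å, equals what was computed. How does the triangle of C3, Cu2 and I4 open? The angle C3-Cu2-I4 runs from 61° at the top to 87° at the finish. And the pyrrolidinone nitrogen you began with? At the top Cu2-N1 is 1.96 Å, at the finish 1.89 Å, and the angle N1-Cu2-C3 goes from 88° at the top to 83° at the finish. The other steps of the cycle were not computed. At the end of this step one nitrogen of the chelating ligand is held only loosely by copper.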